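In `C[S@@:5](=[N:8]C(=O)c1ccoc1)[C:9](C)(C)[CH3:3]>>C[S:5][NH:8]C(=O)c1ccoc1.C[C:9](C)=[CH2:3]`, the bonds to be made and broken are H3-N8, which forms, and H3-C3 and C9-S5, which break. As drawn, from left to right, this step is a syn elimination of a sulfilimine over five centres, the nitrogen taking the beta hydrogen, giving an alkene and a sulfenamide. The reactant `C[S@@:5](=[N:8]C(=O)c1ccoc1)[C:9](C)(C)[CH3:3]` has three groups on S5: a methyl group, the tert-butyl group through its central carbon C9, and N8, joined to sulfur by a double bond as drawn. S5 is drawn as a stereocentre. C3 is one of the three methyl carbons on C9, and H3 is one of the three hydrogens on C3. N8 bears an acyl group, whose carbonyl carbon is joined to a furan ring of four carbons and one oxygen, at a ring carbon one atom removed from that oxygen. In the sulfenamide `C[S:5][NH:8]C(=O)c1ccoc1`, N8 now bears the former H3, the acyl group and S5, and a single bond joins S5 to N8. In the alkene `[CH2:3]=[C:9](C)C`, C3-C9 rises to a double bond, with C3 a methylene end and C9 bearing two methyl groups. On geometries from B3LYP-D3(BJ)/def2-SVP throughout: electronic energies in the gas phase, with barriers from the reactant at its lowest located minimum. At M06-2X/def2-TZVP this step's barrier is 31.5 kcal/mol, at ωB97M-V/def2-TZVP 33.0 kcal/mol: a move by +1.5 kcal/mol. The median move among 95 steps of its class computed alike is +1.2 kcal/mol; eight of ten of those steps lie between +0.8 kcal/mol and +1.6 kcal/mol: this step lies inside that span. The ωB97M-V/def2-TZVP barrier of a next step computed alike is estimated from its M06-2X/def2-TZVP barrier by adding the class's median, and 0.4 kcal/mol is the allowance: of the steps counted, eight of ten or more bear that out. Taken as it is, this step's barrier at M06-2X/def2-TZVP misses the one at ωB97M-V/def2-TZVP by 1.5 kcal/mol; after the median is added the sum, 32.7 kcal/mol, stands 0.3 kcal/mol away, within the allowance. The 95 steps counted include this step.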